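`C/[N+:2]([CH2-:8])=[CH:3]/[C:6](C)=O.FC(F)(F)[CH:1]=[CH2:5]>>C[N:2]1[CH2:8][CH2:5][C@@H:1](C(F)(F)F)[C@H:3]1[C:6](C)=O`

`C/[N+:2]([CH2-:8])=[CH:3]/[C:6](C)=O.CO[CH:1]=[CH2:5]>>CO[C@H:1]1[C@@H:3]([C:6](C)=O)[N:2](C)[CH2:8][CH2:5]1`

One class holds both reactions shown: taken from left to right as drawn, either one is a 1,3-dipolar cycloaddition of an azomethine ylide to an alkene.

One change separates the two structures: the trifluoromethyl member has a trifluoromethyl group on C1, and the methoxy member has a methoxy group there. Left-hand side, for each: two separate molecules. One is the azomethine ylide, with a positive formal charge on N2, a negative formal charge on the methylene end C8, and an acetyl group attached to C3 through C6. The other is the alkene, with C1 doubly bonded to C5; C5 is a methylene end and C1 holds the varied group. Right-hand side, for each: one neutral molecule with a five-membered ring. The ring runs N2, C8, C5, C1, C3 and back to N2. Two bonds form, the same two in both reactions: C3-C1 and C8-C5. Nothing is lost outright: C1-C5 drops to a single bond, the carbon-nitrogen double bond of the ylide becomes a single bond, and the formal charges are gone. The varied group sits directly on C1, an atom whose bonds change. On the left-hand side C1 is an alkene carbon; on the right-hand side it is a ring carbon bonded to C3 and C5. The group is attached through carbon in the trifluoromethyl member and through oxygen in the methoxy member.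

What is compared throughout is the electronic reaction energy at B3LYP-D3(BJ)/def2-SVP; lower means further towards the negative; at 1.0 kcal/mol or less apart, two reaction energies are too close to call; in the solvent model no structure is relaxed again: reactants and products stand as optimised in the gas phase; a reaction energy is, for both members, the difference between the separate, relaxed molecules of the two sides, left-hand side subtracted from right-hand side.

The reaction energies in the gas phase are -54.0 kcal/mol (the trifluoromethyl member) and -48.3 kcal/mol (the methoxy member); the two differ by 5.7 kcal/mol, with the trifluoromethyl member the lower.

In a conductor-like polarizable continuum model of toluene the reaction energy of the trifluoromethyl member is -51.2 kcal/mol and that of the methoxy member -45.5 kcal/mol; the difference comes to 5.7 kcal/mol, and the lower value belongs to the trifluoromethyl member.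

Run the methoxy member's reaction forwards and the trifluoromethyl member's backwards, on paper: the energy of that exchange is the methoxy member's reaction energy less the trifluoromethyl member's.

From the gas phase to the conductor-like model of toluene, +2.8 kcal/mol is the shift of the trifluoromethyl member's reaction energy and +2.8 kcal/mol that of the methoxy member's: the difference stays at +5.7 kcal/mol, the same to the tenth.

Within the class (381 counted pairs from 354 reactions), the median sizes are 2.3 kcal/mol for the shift of a reaction energy and 0.3 kcal/mol for the change of a difference; in eight pairs out of ten the change stays at 0.5 kcal/mol or less; 298 pairs can be ranked in the gas phase, and in the conductor-like model of toluene the ranking is unchanged in 288, reversed in none and lost, as too close, in 10; this pair is part of that count.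

Given a further pair from this class, estimate the difference in the conductor-like model of toluene by the one in the gas phase; eight times out of ten the two lie within 0.5 kcal/mol; of the 298 ranked pairs the ranking survives in 288; one reaction energy alone shifts by 2.3 kcal/mol in the median, at least double the 0.3 kcal/mol of a difference; the counts compare one setting with the other and give no verdict on the continuum model.

The rule holds exactly here: the difference is the same to the tenth at both settings; the ranking is the same both times: the trifluoromethyl member lies lower in the gas phase and in the conductor-like model of toluene.

How often such an estimate holds was counted on some computed cases of the class; for further cases it may hold less often.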